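The 3-methoxyphenyl member is drawn as `[BH3-:4][NH3+:5].COc1cccc([C:9](C(F)(F)F)=[O:8])c1>>[BH2:4][NH2:5].COc1cccc([C@@H:9](C(F)(F)F)[OH:8])c1`, and the 3-cyanophenyl member as `[BH3-:4][NH3+:5].N#Cc1cccc([C:9](C(F)(F)F)=[O:8])c1>>[BH2:4][NH2:5].N#Cc1cccc([C@@H:9](C(F)(F)F)[OH:8])c1`.

Taken from left to right as drawn, the one reaction is a transfer of two hydrogens from an amine borane to a carbonyl group and so is the other.

The two structures differ at one place: the aryl group on C9 is 3-methoxyphenyl in the 3-methoxyphenyl member and 3-cyanophenyl in the 3-cyanophenyl member. The left-hand side of each reaction holds two molecules. One is the amine borane, with three hydrogens on B4, three on N5, a formal negative charge on boron and a formal positive charge on nitrogen. The other is an aryl trifluoromethyl ketone, whose C9 carries the aryl group, a trifluoromethyl group and a double bond to O8. The right-hand side also holds two molecules. One has two hydrogens on B4, two on N5 and no formal charge on either atom. The other is a secondary alcohol, drawn with one configuration at C9. In both members, B4-H4 and H5-N5 break, while H4-C9 and H5-O8 form. C9-O8 drops to a single bond. The changed group, methoxy in the one member and cyano in the other, occupies the same ring position on both sides of each reaction. It stands on no atom whose bonds change and on no neighbour of one: two ring carbons lie between its point of attachment and C9.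

Reactants and products keep their gas-phase structures, and the solvent model is applied to these in a single-point calculation; a difference of 1.0 kcal/mol or less is too close to call; above that, the lower reaction energy is the more negative or less positive one; either member's reaction energy is a difference between the separate, relaxed molecules of the two sides: right-hand side less left-hand side; neither the kind of energy nor the level changes: each number is an electronic reaction energy at B3LYP-D3(BJ)/def2-SVP.

Taken in the gas phase, the reaction energy is -23.2 kcal/mol in the 3-methoxyphenyl member's case and -25.4 kcal/mol in the 3-cyanophenyl member's: the 3-cyanophenyl member is lower in reaction energy by 2.2 kcal/mol.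

In a conductor-like polarizable continuum model of toluene, -18.1 kcal/mol is computed as the reaction energy of the 3-methoxyphenyl member, -20.2 kcal/mol as that of the 3-cyanophenyl member; the two differ by 2.1 kcal/mol, with the 3-cyanophenyl member the lower.

The difference, the 3-cyanophenyl member's reaction energy less the 3-methoxyphenyl member's, is itself a reaction energy: that of a formal exchange, the 3-cyanophenyl member's reaction run forwards and the 3-methoxyphenyl member's run backwards.

From the gas phase to the conductor-like model of toluene, +5.1 kcal/mol is the shift of the 3-methoxyphenyl member's reaction energy and +5.2 kcal/mol that of the 3-cyanophenyl member's; the difference reads -2.2 kcal/mol in the gas phase and -2.1 kcal/mol in the conductor-like model of toluene and so changes by 0.1 kcal/mol.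

For this class the count runs over 271 pairs, which draw on 249 reactions: a pair's difference changes by a median of 0.4 kcal/mol, against 5.8 kcal/mol for a reaction energy alone, both as sizes; in eight pairs out of ten the change is 0.7 kcal/mol or less; a lower member is named in the gas phase in 198 pairs; in the conductor-like model of toluene that member stays lower in 190, gives way in none, and the call is too close in 8; this pair is part of that count.

Looking ahead to the next pair of this class, take the difference as it stands in the gas phase and use that value in the conductor-like model of toluene: eight pairs out of ten stay within 0.7 kcal/mol; the lower member stays the lower in 190 of 198 pairs that can be ranked; for a single reaction energy the median shift is 5.8 kcal/mol, two times the difference's 0.4 kcal/mol or more; what is measured is the change of medium, not the error of the continuum model.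

This pair: a change of 0.1 kcal/mol in the difference, within the 0.7 kcal/mol that covers eight pairs in ten; the 3-cyanophenyl member stays the lower member, in the gas phase and in the conductor-like model of toluene.

How often such an estimate holds was counted on some computed cases of the class; for further cases it may hold less often.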